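Bonds to make and break in `CCO[C:7](=[CH2:9])[CH2:2][S:5][C:6]#[N:8]>>CCO[C:7]([CH2:9][N:8]=[C:6]=[S:5])=[CH2:2]`: N8-C9 forms, S5-C2 breaks. As drawn, from left to right, this step is a [3,3]-sigmatropic rearrangement of an allylic cyanate or thiocyanate to an isocyanate or isothiocyanate. The reactant is an allylic thiocyanate: the methylene carbon C2 carries S5, S5 is joined to the cyano carbon C6, and C6 is triply bonded to N8. C2 is also bonded to C7, which holds the ethoxy group through its oxygen and has a double bond to the methylene end C9. The product is an allylic isothiocyanate, with N8 on C9 and S5 terminal on C6. C6-S5 rises to a double bond, and N8-C6 drops to a double bond. C2-C7 rises to a double bond, and C7-C9 drops to a single bond. At the saddle point the reacting atoms form a ring of six atoms. A barrier is counted from the reactant at its lowest located minimum; the barriers told here are electronic energies, all at B3LYP-D3(BJ)/def2-SVP; no structure was relaxed in a solvent model: each such model acts on the gas-phase geometries as they are. This step's barrier stands at 23.2 kcal/mol in a conductor-like polarizable continuum model of acetonitrile and at 22.0 kcal/mol in the SMD (solvation model based on density) continuum model of acetonitrile: the change of model shifts the barrier by -1.2 kcal/mol. With 384 steps of this class counted, the barrier shifts by a median of -0.7 kcal/mol, in eight of ten steps by -1.3 kcal/mol to -0.3 kcal/mol; this step belongs to those counted and lies within that span. If a further step of this class is in question, its barrier in the conductor-like model of acetonitrile less 0.7 kcal/mol stands for the one in the SMD model of acetonitrile, in most cases within 0.6 kcal/mol, the span's greatest distance from the median; the margin tells how well the one model's barrier can stand in for the other's, nothing on either model's accuracy; at 0.6 kcal/mol the margin is over half of the median's 0.7 kcal/mol: the rule says which way the barrier shifts rather than how far. Carried out on this step, the rule gives 23.2 kcal/mol less 0.7 kcal/mol, that is 22.5 kcal/mol, and the calculation in the SMD model of acetonitrile has 22.0 kcal/mol; the gap, 0.5 kcal/mol, lies inside the margin; the barrier in the conductor-like model of acetonitrile, left as it is, lies 1.2 kcal/mol from the value computed in the SMD model of acetonitrile.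

How often such an estimate holds was counted on some computed cases of the class; for further cases it may hold less often.

On the same geometries the more reliable ωB97M-V/def2-TZVP puts this step's gas-phase barrier 9.0 kcal/mol higher than B3LYP-D3(BJ)/def2-SVP does.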